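Which bonds change in the step `C[N+:3](=[CH2:9])[N-:6]C(=O)C(F)(F)F.CO[C:1](C)=[CH2:5]>>CO[C@@:1]1(C)[CH2:9][N:3](C)[N:6](C(=O)C(F)(F)F)[CH2:5]1`, what barrier does it have in two kinds of calculation, and what does that say for a next step of its class?

In `[CH2:9]=[N+:3](C)[N-:6]C(=O)C(F)(F)F` the methylene end C9 is doubly bonded to N3, which carries a methyl group and the formal positive charge; N3 is singly bonded to N6, which carries the formal negative charge and a trifluoroacetyl group. In `[CH2:5]=[C:1](C)OC` C1 bears a methoxy group and a methyl group and is doubly bonded to C5, a methylene end. The step drawn here, read from left to right, is a 1,3-dipolar cycloaddition of an azomethine imine to an alkene.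

Two bonds form, each joining an end of the dipole to an end of the alkene: C9-C1 is a new bond between the methylene end of the dipole and the substituted alkene carbon, and N6-C5 is a new bond between the acylated nitrogen and the methylene end of the alkene. C9-N3 drops to a single bond, and C1-C5 drops to a single bond. What is new in `CO[C@@:1]1(C)[CH2:9][N:3](C)[N:6](C(=O)C(F)(F)F)[CH2:5]1` is a five-membered ring with its two nitrogen atoms side by side. C1 is now a stereocentre bearing oxygen and three carbons, N3 an uncharged amine nitrogen, and N6 an uncharged amide nitrogen.

Counted from the separated molecules: electronic energies, gas phase, geometries from B3LYP-D3(BJ)/def2-SVP throughout. At B3LYP-D3(BJ)/def2-SVP this step's barrier is 13.2 kcal/mol, at ωB97M-V/def2-TZVP 20.2 kcal/mol: a move by +7.0 kcal/mol. The 97 steps of its class computed alike show +5.7 kcal/mol in the median for that change, eight of ten between +5.0 kcal/mol and +7.1 kcal/mol: this step lies inside that span. For a next step of this class computed alike, add the class's median to its barrier at B3LYP-D3(BJ)/def2-SVP and allow 1.4 kcal/mol either way for the barrier at ωB97M-V/def2-TZVP: eight of ten or more of the counted steps lay inside. Left as it stands, this step's 13.2 kcal/mol at B3LYP-D3(BJ)/def2-SVP lies 7.0 kcal/mol from its barrier at ωB97M-V/def2-TZVP; the sum with the median, 18.9 kcal/mol, is 1.3 kcal/mol off, within the allowance. None of the 97 steps counted is this step.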